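`C1N[C@:7]1([CH3:9])[CH2:8][C:3]#[N:4]`

Six atoms carry every change in this step, and at the saddle point they close a ring: H9, C9, C7, C8, C3 and N4. The starting molecule is `C1N[C@:7]1([CH3:9])[CH2:8][C:3]#[N:4]`. C7 is a carbon of the three-membered ring that holds the nitrogen; it bears the methyl group C9 with its hydrogen H9, and the methylene C8, which is bonded to the cyano group C3-N4.

What has to happen for this molecule to fall into two? The products are `C1N[C:7]1=[CH2:9]` and `[NH:4]=[C:3]=[CH2:8]`. Reading one side against the other gives the list. N4-H9 forms. C9-H9 breaks. C7-C8 breaks, and this is the cut that separates the fragments. C9-C7 rises to a double bond, which leaves a methylene group outside the small ring. C8-C3 rises to a double bond as well. C3-N4 drops to a double bond. Two bonds are lost and one new bond is made, while three others change their order around the ring of reacting atoms.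

The drawing says which bonds change; it says nothing about the price. How high is the saddle point above the reactant? And where does the pair of fragments lie against the starting molecule? Before any figure, one has to know what is being counted: energies are given in electronic energy at B3LYP-D3(BJ)/def2-SVP in the gas phase, unless something else is named, and a barrier is counted from the minimum at the reactant end of the path.

For the climb the calculation gives a 73.9 kcal/mol barrier in electronic energy above the minimum at the reactant end of the path at B3LYP-D3(BJ)/def2-SVP in the gas phase. For the other end of the path it gives a reaction energy of 52.4 kcal/mol in electronic energy between the minima at the two ends of the path at B3LYP-D3(BJ)/def2-SVP in the gas phase.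

A sceptic then asks how much of that figure belongs to the molecule and how much to the method. Saddle point and minima were optimised at the level just named, and every other level is a single point on those geometries. What does each one make of the same climb?

Take the same functional and basis set without the correction term to begin with: going from B3LYP-D3(BJ)/def2-SVP to B3LYP/def2-SVP//B3LYP-D3(BJ)/def2-SVP, in electronic energy in the gas phase, moves the barrier, counted from the minimum at the reactant end of the path, by 0.9 kcal/mol, which counts as about the same.

Next comes a different functional with another basis set: going from B3LYP-D3(BJ)/def2-SVP to M06-2X/def2-TZVP//B3LYP-D3(BJ)/def2-SVP, in electronic energy in the gas phase, raises the barrier, counted from the minimum at the reactant end of the path, by 7.1 kcal/mol. Its reaction energy is a reaction energy of 55.4 kcal/mol in electronic energy between the minima at the two ends of the path at M06-2X/def2-TZVP//B3LYP-D3(BJ)/def2-SVP in the gas phase.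

A third functional keeps that second basis set: going from B3LYP-D3(BJ)/def2-SVP to ωB97M-V/def2-TZVP//B3LYP-D3(BJ)/def2-SVP, in electronic energy in the gas phase, raises the barrier, counted from the minimum at the reactant end of the path, by 8.6 kcal/mol. The calculation there gives a reaction energy of 56.2 kcal/mol in electronic energy between the minima at the two ends of the path at ωB97M-V/def2-TZVP//B3LYP-D3(BJ)/def2-SVP in the gas phase.

What do the four barriers look like side by side? In the calculations, on the geometries optimised at B3LYP-D3(BJ)/def2-SVP, the saddle point's and those of the minima on both sides, the barrier in electronic energy above the minimum at the reactant end of the path in the gas phase comes to 74.8 kcal/mol at B3LYP/def2-SVP, 81.0 kcal/mol at M06-2X/def2-TZVP, 82.5 kcal/mol at ωB97M-V/def2-TZVP and 73.9 kcal/mol at B3LYP-D3(BJ)/def2-SVP.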